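How far along are the two new ring bonds when this step crosses its saddle point?

The reaction as drawn: `C[N-:5][N+:9]#[C:8]C1CC1.C/[CH:4]=[N:2]/C>>C[N:5]1[N:9]=[C:8](C2CC2)[N:2](C)[C@H:4]1C`. As drawn, from left to right, this step is a 1,3-dipolar cycloaddition of a nitrile imine to an imine. Partner A is `C[N-:5][N+:9]#[C:8]C1CC1`, which bears N5, C8 and N9, and partner B is `C/[CH:4]=[N:2]/C`, which bears N2 and C4.

Reading the drawing. In partner A, N5 carries a methyl group and the formal minus charge, N9 carries the formal plus charge, and C8 carries a cyclopropyl group. C8-N9 is drawn triple in partner A and double in the product. In partner B, C4 bears a methyl group and a hydrogen, N2 bears a methyl group, and the two are joined by a double bond. Two bonds form, C8-N2 and N5-C4, and they close a ring of five atoms: N5, N9, C8, N2 and C4. N2-C4 drops to a single bond. The drawing shows no bond breaking. C4 is drawn as a stereocentre in the product.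

Open points for later me. Do the bonds change in one stage along the path, or in more? How do the new bonds compare at the saddle point? Which pairing of orbitals between the partners has the smaller gap? What does it cost to bend each partner into shape? How high is the barrier, and where does the step end?

The charges are IAO charges and the bond orders are of Wiberg's kind, in the IAO basis, at B3LYP-D3(BJ)/def2-SVP. Start with the path: along the path the bonds change in one stage. The optimised saddle point, where the reacting atoms form a ring of five atoms, has C8-N2 at 2.12 Å and N5-C4 at 2.39 Å at the transition state. For scale, the product has C8-N2 at 1.41 Å at the product end of the path and N5-C4 at 1.46 Å. Back at the saddle point, the new bonds carry C8-N2 with a bond order of 0.29 at the transition state and N5-C4 with a bond order of 0.21. C8-N2 stands at 26% of its change in bond order, and N5-C4 stands at 20% of its change in bond order. The two forming bonds have made 23% of their change in bond order on average, and the saddle point is early. Among the bonds already present in the partners, the saddle point has C8-N9 with a bond order of 2.03 at the transition state, N2-C4 with a bond order of 1.68 and N5-N9 with a bond order of 1.39.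

Now the orbitals. The gap from the HOMO of partner B to the LUMO of partner A at B3LYP-D3(BJ)/def2-SVP, 6.4 eV, is larger than the gap from the HOMO of partner A to the LUMO of partner B at B3LYP-D3(BJ)/def2-SVP, 5.8 eV. On the carbon of partner A, the charges are C8 with a charge of -0.03 e at the reactant end of the path and C8 with a charge of 0.07 e at the transition state.

Now the energies. The setting, unless another is named: electronic energy, ωB97M-V/def2-TZVP//B3LYP-D3(BJ)/def2-SVP, the gas phase, with a barrier measured from the complex of the two partners. What does the bending cost? The electronic distortion energy of partner B at B3LYP-D3(BJ)/def2-SVP in the gas phase, 3.3 kcal/mol, is smaller than that of partner A, 13.6 kcal/mol. Once bent, the partners meet with an electronic interaction energy of -16.2 kcal/mol between the two distorted partners at the transition state at B3LYP-D3(BJ)/def2-SVP in the gas phase.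

How high is the step? The calculation gives a barrier that comes to 10.9 kcal/mol above the complex of the two partners, in electronic energy at ωB97M-V/def2-TZVP//B3LYP-D3(BJ)/def2-SVP in the gas phase. And where does it end? The path closes on a reaction energy of -57.5 kcal/mol between the minima at the two ends of the path, in electronic energy at ωB97M-V/def2-TZVP//B3LYP-D3(BJ)/def2-SVP in the gas phase.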